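The forecaster thought first of a four-membered ring that wants to open. As drawn, `C=C1[C-:1](C)[C@@H:2](O)[N+:3]1=C` is a ring of four atoms. C1 carries a formal negative charge and a methyl group. C2 carries the hydroxyl group and is bonded to both C1 and N3. N3 carries a formal positive charge and an exocyclic methylene group. The fourth ring carbon carries a methylene group of its own. In the product, `C=C(/[C:1](C)=[CH:2]\O)[N:3]=C`, the ring is gone and no formal charge remains. C2-N3 breaks, and C1-C2 rises to a double bond, so that C2 ends up as the hydroxyl-bearing end of an open chain.

The forecaster reasoned that the electron pair on C1 would push toward C2 while the positive nitrogen would pull electrons back onto itself. It reasoned that opening the small ring, cancelling the two charges and building a long conjugated chain would all drive the step the same way. The forecaster expected the hydroxyl group on C2 to help the emerging double bond, and it expected the methyl group on C1 to make the carbanion more eager to react. The forecaster concluded that so much energy should be released that the barrier should be low. It also expected the transition state to come early. The breaking bond should then be stretched only part of the way, with the geometry still expected to look like the ring.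

Now to the calculation, starting with the geometry. In the ring the calculation gives a C2-N3 distance of 1.51 Å at the reactant end of the path. At the saddle point it gives a C2-N3 distance of 1.86 Å at the transition state, and the reacting atoms there still form a ring of four atoms. The motion across the saddle point has a single imaginary frequency of 526i cm-1. As for the course of the opening, the path runs in one stage.

How far has the bonding changed at that point? A word on definitions: the bond orders are of Wiberg's kind, in the IAO basis and the charges are IAO charges, at B3LYP-D3(BJ)/def2-SVP. The calculation finds C2-N3 with a bond order of 0.51 at the transition state and C1-C2 with a bond order of 1.19. On that scale, C2-N3 has covered 41% of the way to its product bond order. The charges tell where the electrons go as the ring opens. The nitrogen starts with 0.01 e on N3 at the reactant end of the path, and at the saddle point the calculation gives -0.11 e on N3 at the transition state. The hydroxyl-bearing carbon has 0.19 e on C2 at the reactant end of the path, and the calculation then gives 0.22 e on C2 at the transition state.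

Next the energies, with the convention stated once: what follows is electronic energy at ωB97M-V/def2-TZVP on geometries from B3LYP-D3(BJ)/def2-SVP in the gas phase wherever nothing else is named, with each barrier counted from the minimum at the reactant end of the path. For the opening the calculation gives a barrier of 11.2 kcal/mol in electronic energy above the minimum at the reactant end of the path at ωB97M-V/def2-TZVP//B3LYP-D3(BJ)/def2-SVP in the gas phase. From ring to open chain it gives a reaction energy of -50.7 kcal/mol in electronic energy between the minima at the two ends of the path at ωB97M-V/def2-TZVP//B3LYP-D3(BJ)/def2-SVP in the gas phase.

That leaves the three items of the forecast, one by one. On the height of the barrier: the blind forecast of 8.0 kcal/mol for the barrier in electronic energy above the minimum at the reactant end of the path at ωB97M-V/def2-TZVP//B3LYP-D3(BJ)/def2-SVP in the gas phase came out 3.2 kcal/mol too low. On the breaking bond: the blind forecast of 1.95 Å for C2-N3 at the transition state came out 0.09 Å too long, which counts as a hit. On the position of the transition state: the blind forecast that the transition state would be early does not hold: this is a central transition state.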